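`CNC(=O)[N:4]([CH3:5])[CH3:6]`

H5-H6, C5-H5 and C6-H6 are the bonds to make and break in `CNC(=O)[N:4]([CH3:5])[CH3:6]>>CNC(=O)[N+:4]([CH2-:5])=[CH2:6].[H][H]`. A hydrogen-hydrogen bond forms, two carbon-hydrogen bonds break and a carbon-nitrogen single bond becomes a double bond: this pattern the step shares with the other members of its class, steps that start from one molecule, all from two public data sets, all recomputed alike. Of a structure only the changing bonds, and which of them have an atom in common, decide on membership; 7 non-hydrogen atoms is the largest member's size.

What is the starting molecule? `CNC(=O)[N:4]([CH3:5])[CH3:6]` is a urea carrying three methyl groups. Its carbonyl carbon bears the oxygen, a nitrogen with one methyl group and one hydrogen, and N4. The atom N4 is bonded to three carbons: the carbonyl carbon and the two methyl carbons C5 and C6. It carries no hydrogen of its own.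

Where do the reacting hydrogens sit? H5 sits on C5 and H6 on C6, on two methyl groups linked through N4. C5-H5 breaks on one of them and C6-H6 breaks on the other, and H5-H6 forms between the two hydrogens in the same step. At the saddle point the reacting atoms N4, C5, H5, H6 and C6 form a ring of five atoms.

What is new in the products? N4-C6 rises to a double bond. N4 now bears a formal positive charge, C5 is a methylene end with a formal negative charge, and C6 is a methylene end with no charge. The second product is dihydrogen, `[H][H]`, and the first is `C=[N+]([CH2-])C(=O)NC`, neutral overall.

Gas phase, electronic energies, barriers from the minimum at the reactant end of the path; the geometries come from B3LYP-D3(BJ)/def2-SVP. From B3LYP/def2-SVP to B3LYP-D3(BJ)/def2-SVP this step's barrier goes from 79.0 kcal/mol to 77.4 kcal/mol: by -1.6 kcal/mol. Of its class 49 steps are computed alike: for them that move has a median of -1.6 kcal/mol, and eight of ten lie between -2.1 kcal/mol and -1.2 kcal/mol: this step lies inside that span. The barrier at B3LYP-D3(BJ)/def2-SVP of a next step computed alike is estimated by its barrier at B3LYP/def2-SVP with the class's median added, give or take 0.5 kcal/mol: the sum lay that near in eight of ten or more of the steps counted. This step's own barriers, 79.0 kcal/mol at B3LYP/def2-SVP and 77.4 kcal/mol at B3LYP-D3(BJ)/def2-SVP, differ by 1.6 kcal/mol; the class's median added gives a sum of 77.4 kcal/mol, 0.0 kcal/mol away: within the allowance. This step is itself among the 49 steps counted.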